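All four paths share one pair of starting molecules: the diene `FC(F)(F)/[CH:5]=[CH:8]/[CH:3]=[CH2:7]`, which carries the trifluoromethyl group on C5 and has a methylene end at C7, and the dienophile `O=C1OCC[C:9]1=[CH2:1]`, in which the methylene carbon C1 is double-bonded to the ring carbon C9, next to the carbonyl group. One of the four, the endo ortho path, is drawn as `FC(F)(F)/[CH:5]=[CH:8]/[CH:3]=[CH2:7].O=C1OCC[C:9]1=[CH2:1]>>O=C1OCC[C@:9]12[C@H:5](C(F)(F)F)[CH:8]=[CH:3][CH2:7][CH2:1]2`. In every path two new bonds join the diene termini C5 and C7 to the dienophile carbons C1 and C9. In every path C3-C8 rises to a double bond, while C7-C3, C8-C5 and C1-C9 each drop to a single bond. The five-membered ring of the dienophile stays in place, and C9 ends up shared between that ring and a new six-membered ring.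

The paths part at the pairing of the ends. On the two ortho paths C7-C1 and C5-C9 form, and the carbon with the trifluoromethyl group becomes bonded to C9. On the two meta paths C7-C9 and C5-C1 form, and the same carbon becomes bonded to C1. Each pairing then comes in two forms that make the same bonds and go by the names endo and exo. In the endo form the carbonyl group in the dienophile's ring, next to C9, points towards the diene's two inner carbons, C3 and C8, and in the exo form it points away from them. The four product sides are `O=C1OCC[C@@]12CCC=C[C@H]2C(F)(F)F` for endo ortho, `O=C1OCC[C@@]12CC=C[C@@H](C(F)(F)F)C2` for endo meta, `O=C1OCC[C@@]12CC=C[C@H](C(F)(F)F)C2` for exo meta and `O=C1OCC[C@@]12CCC=C[C@@H]2C(F)(F)F` for exo ortho. How far have the two new bonds come at each transition state? How high is each barrier? What goes along with the barrier across the four paths?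

At each transition state the reacting atoms form a ring of six atoms. The bond orders are of Wiberg's kind, in the IAO basis, at B3LYP-D3(BJ)/def2-SVP. Take the ortho pairing in its endo form: C7-C1 at the transition state of the endo ortho path, 2.04 Å, is shorter than C5-C9, 2.54 Å, and the two forming bonds have made 36% of their change in bond order on average at the transition state of the endo ortho path. Now the meta pairing in its endo form: C7-C9 at the transition state of the endo meta path, 2.45 Å, is longer than C5-C1, 2.14 Å, and the two forming bonds have made 35% of their change in bond order on average at the transition state of the endo meta path. In the exo form of that pairing, C7-C9 at the transition state of the exo meta path, 2.45 Å, is longer than C5-C1, 2.14 Å, and the two forming bonds have made 35% of their change in bond order on average at the transition state of the exo meta path. Back to the ortho pairing, now in its exo form: C7-C1 at the transition state of the exo ortho path, 2.06 Å, is shorter than C5-C9, 2.55 Å, and the two forming bonds have made 36% of their change in bond order on average at the transition state of the exo ortho path.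

Energies come in next. The level is ωB97M-V/def2-TZVP//B3LYP-D3(BJ)/def2-SVP in the gas phase, the energies are given in electronic energy and a barrier is counted from the separated molecules, unless something else is named. The endo ortho path has a barrier on the endo ortho path of 19.7 kcal/mol in electronic energy above the separated molecules at ωB97M-V/def2-TZVP//B3LYP-D3(BJ)/def2-SVP in the gas phase. The endo meta path has a barrier on the endo meta path of 18.3 kcal/mol in electronic energy above the separated molecules at ωB97M-V/def2-TZVP//B3LYP-D3(BJ)/def2-SVP in the gas phase. The exo meta path comes to a barrier on the exo meta path of 17.4 kcal/mol in electronic energy above the separated molecules at ωB97M-V/def2-TZVP//B3LYP-D3(BJ)/def2-SVP in the gas phase. The exo ortho path shows a barrier on the exo ortho path of 18.9 kcal/mol in electronic energy above the separated molecules at ωB97M-V/def2-TZVP//B3LYP-D3(BJ)/def2-SVP in the gas phase.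

How far apart do the two meta paths stand? The barrier in electronic energy above the separated molecules at ωB97M-V/def2-TZVP//B3LYP-D3(BJ)/def2-SVP in the gas phase of the exo meta path and that of the endo meta path lie 0.9 kcal/mol apart, which counts as about the same. For this pair, the exo meta path and the endo meta path lie too close to name a winner. And the exo meta path beside the two ortho paths? From the exo ortho path to the exo meta path the barrier in electronic energy above the separated molecules at ωB97M-V/def2-TZVP//B3LYP-D3(BJ)/def2-SVP in the gas phase goes down by 1.5 kcal/mol, from 18.9 kcal/mol to 17.4 kcal/mol. From the endo ortho path to the exo meta path the barrier in electronic energy above the separated molecules at ωB97M-V/def2-TZVP//B3LYP-D3(BJ)/def2-SVP in the gas phase goes down by 2.3 kcal/mol, from 19.7 kcal/mol to 17.4 kcal/mol. Across the meta and ortho pairings, a comparison of the endo meta path with the exo ortho path completes the account: the barrier in electronic energy above the separated molecules at ωB97M-V/def2-TZVP//B3LYP-D3(BJ)/def2-SVP in the gas phase on the endo meta path, 18.3 kcal/mol, and that on the exo ortho path, 18.9 kcal/mol, are about the same. The series as a whole spans a range of 2.3 kcal/mol between the lowest and the highest value of the barrier in electronic energy above the separated molecules at ωB97M-V/def2-TZVP//B3LYP-D3(BJ)/def2-SVP in the gas phase in the series.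

What sets the transition states apart? Their place along the path comes up for a start: the transition state is early in all four paths. How evenly do the two new bonds form on each path? In rising order of the synchronicity at the transition state: the endo ortho path, 0.69, and the exo ortho path, 0.72, about the same; the endo meta path, 0.79, and the exo meta path, 0.80, about the same. In the ortho structures, which of the two new bonds has come further? C7-C1 is further along than C5-C9 at the transition state of the endo ortho path, and at the transition state of the exo ortho path, C7-C1 is further along than C5-C9.

Now the reaction energies of the four product sides. In rising order of the reaction energy in electronic energy between the separate, relaxed molecules of the two sides at ωB97M-V/def2-TZVP//B3LYP-D3(BJ)/def2-SVP in the gas phase: the endo meta path, -49.1 kcal/mol, and the exo meta path, -48.7 kcal/mol, about the same; the exo ortho path, -47.6 kcal/mol; the endo ortho path, -44.0 kcal/mol. Does the reaction energy go along with the barrier here? Among the four paths, in every pair that differs in both, the lower barrier in electronic energy above the separated molecules at ωB97M-V/def2-TZVP//B3LYP-D3(BJ)/def2-SVP in the gas phase goes with the lower reaction energy between the separate, relaxed molecules of the two sides.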